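Draw the two starting materials, `CC1(C)C[C@:4]2(C)[N:1]=[N:3][C@H:6]1[N:2]=[N:7]2` for the methyl member and `C[C@]1([N+](=O)[O-])C[C@:4]2(C)[N:7]=[N:2][C@H:6]1[N:3]=[N:1]2` for the nitro member, and look at the bridgeheads C4 and C6. Three bridges join them: the pair N7 and N2, the pair N1 and N3, and a carbon bridge made of a methylene group and a quaternary carbon. C4 carries a methyl group and C6 carries a hydrogen, in both members. The quaternary carbon is bonded to C6, and that is where the two drawings part. In the methyl member it holds two methyl groups; in the nitro member one of these is swapped for a nitro group. The changed group stands on an atom next to C6, and that atom gains or loses no bond. The step is drawn alike for both, here for the methyl member: `CC1(C)C[C@@:4]2(C)[N:7]=[N:2][C@@H:6]1[N:3]=[N:1]2>>CC1(C)C[C:4](C)=[N:7][N:2]=[CH:6]1.[N:3]#[N:1]`. C4-N1 and N3-C6 break, N1 and N3 leave as dinitrogen with N1-N3 rising to a triple bond, and C4-N7 and C6-N2 rise to double bonds. N7-N2 drops to a single bond. What stays behind is a six-membered ring.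

The forecaster reasoned that the nitro group would pull strongly on electrons. It mistakenly thought that the carbon-nitrogen bond to that group could line up opposite the breaking N3-C6 bond; as drawn, the rigid cage holds it opposite C6-N2 and gauche to N3-C6. On the forecaster's premise, the low-lying antibonding orbital of the bond to the nitro group should then take up density from the loosening N3-C6 bond and ease its rupture. The forecaster expected the nitro member to have the lower barrier by a small margin.

Barriers are counted from the reactant at its lowest located minimum; unless something else is named they are given in electronic energy, in the gas phase, at ωB97M-V/def2-TZVP//B3LYP-D3(BJ)/def2-SVP. The blind forecast that the nitro member would have the lower barrier holds: the barrier in electronic energy above the reactant at its lowest located minimum at ωB97M-V/def2-TZVP//B3LYP-D3(BJ)/def2-SVP in the gas phase for the nitro member, 11.4 kcal/mol, is lower than that for the methyl member, 12.7 kcal/mol. On the size of the gap, the blind forecast of 1.5 kcal/mol for the gap by which the nitro member would lie below the other, both barriers taken in electronic energy above the reactant at its lowest located minimum at ωB97M-V/def2-TZVP//B3LYP-D3(BJ)/def2-SVP in the gas phase, came out 0.2 kcal/mol too large, which counts as a hit. The barrier in electronic energy above the reactant at its lowest located minimum at ωB97M-V/def2-TZVP//B3LYP-D3(BJ)/def2-SVP in the gas phase of the nitro member lies 1.3 kcal/mol below that of the methyl member.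

Now the two transition states, starting from the distances at the two breaking bonds. N3-C6 at the transition state of the methyl member, 1.79 Å, is shorter than C4-N1, 1.85 Å. Beside it stands the nitro member, where C4-N1 at the transition state of the nitro member, 1.82 Å, and N3-C6, 1.79 Å, are about the same. For how far each bond has come, bond orders are Wiberg bond orders in the IAO basis, at B3LYP-D3(BJ)/def2-SVP. C4-N1 and N3-C6 are about equally far along at the transition state of the methyl member. The nitro member is next: at the transition state of the nitro member, C4-N1 and N3-C6 are about equally far along. Across the pair, the two members are about the same in the C4-N1 distance, the N3-C6 distance, the share of its change in bond order that C4-N1 has made and the share of its change in bond order that N3-C6 has made, all at the transition state. The place on the path comes next: the transition state is central in both members.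

At the end of the step, with dinitrogen gone, the reaction energy in electronic energy between the separate, relaxed molecules of the two sides at ωB97M-V/def2-TZVP//B3LYP-D3(BJ)/def2-SVP in the gas phase for the nitro member, -37.4 kcal/mol, is lower than that for the methyl member, -36.0 kcal/mol. The last comparison returns to the barriers: the barrier in electronic energy above the reactant at its lowest located minimum at B3LYP-D3(BJ)/def2-SVP in the gas phase for the nitro member, 8.5 kcal/mol, is lower than that for the methyl member, 9.9 kcal/mol.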